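I read the drawing first: `[CH:2]#[N+:6][NH-:8].C/[CH:4]=[CH:7]/C1CCC1>>C[C@@H:4]1[NH:8][N:6]=[CH:2][C@H:7]1C1CCC1`. C4 carries a methyl group. C7, the other end of the double bond, carries a cyclobutyl ring. C2 is a terminal carbon with one hydrogen, triple-bonded to N6. N6 bears the formal plus charge. N8, next to it, bears the formal minus charge and one hydrogen.

The step drawn here, read from left to right, is a 1,3-dipolar cycloaddition of a nitrile imine to an alkene.

Now the bonds. Two bonds form: C2-C7 and N8-C4. Each end of the three-atom chain joins one end of the double bond, so a ring closes. The methyl-bearing C4 ends up on N8, and the cyclobutyl-bearing C7 ends up on C2. C7-C4 drops to a single bond. C2-N6 is drawn triple on the left and double on the right. At the saddle point the reacting atoms form a ring of five atoms.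

I fix the structures next. The saddle point and the minima on both sides were optimised at B3LYP-D3(BJ)/def2-SVP in the gas phase. Every other level here is a single point on those structures. What does each of these levels do to the barrier? How high is the barrier at each one? What about the reaction energy?

I need the convention in place before any energy: unless something else is named, an energy here is an electronic energy at B3LYP-D3(BJ)/def2-SVP in the gas phase and a barrier is counted from the separated molecules.

I take the shifts one level at a time. The first level shares the basis set and carries the B3LYP name. From B3LYP-D3(BJ)/def2-SVP to B3LYP/def2-SVP//B3LYP-D3(BJ)/def2-SVP the barrier, counted from the separated molecules, rises by 7.0 kcal/mol; both barriers are in electronic energy in the gas phase. Next is another functional on that same basis set. From B3LYP-D3(BJ)/def2-SVP to ωB97X-D/def2-SVP//B3LYP-D3(BJ)/def2-SVP the barrier, counted from the separated molecules, rises by 2.6 kcal/mol; both barriers are in electronic energy in the gas phase. Then I change functional and basis set at once. From B3LYP-D3(BJ)/def2-SVP to M06-2X/def2-TZVP//B3LYP-D3(BJ)/def2-SVP the barrier, counted from the separated molecules, rises by 4.8 kcal/mol; both barriers are in electronic energy in the gas phase.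

Now I want the barriers themselves, starting from the level of the structures. The calculation gives a barrier of 5.8 kcal/mol in electronic energy above the separated molecules at B3LYP-D3(BJ)/def2-SVP in the gas phase. In the same order of levels, I write down a barrier of 12.8 kcal/mol in electronic energy above the separated molecules at B3LYP/def2-SVP//B3LYP-D3(BJ)/def2-SVP in the gas phase. Then I have a barrier of 8.4 kcal/mol in electronic energy above the separated molecules at ωB97X-D/def2-SVP//B3LYP-D3(BJ)/def2-SVP in the gas phase. The fourth entry is a barrier of 10.6 kcal/mol in electronic energy above the separated molecules at M06-2X/def2-TZVP//B3LYP-D3(BJ)/def2-SVP in the gas phase.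

That leaves the two ends of the step, the separated reactants and the product. I start again from the level of the structures, which has a reaction energy of -62.6 kcal/mol in electronic energy between the separate, relaxed molecules of the two sides at B3LYP-D3(BJ)/def2-SVP in the gas phase. Beside it I put a reaction energy of -55.0 kcal/mol in electronic energy between the separate, relaxed molecules of the two sides at B3LYP/def2-SVP//B3LYP-D3(BJ)/def2-SVP in the gas phase. Then comes a reaction energy of -71.8 kcal/mol in electronic energy between the separate, relaxed molecules of the two sides at ωB97X-D/def2-SVP//B3LYP-D3(BJ)/def2-SVP in the gas phase. I close the list with a reaction energy of -64.7 kcal/mol in electronic energy between the separate, relaxed molecules of the two sides at M06-2X/def2-TZVP//B3LYP-D3(BJ)/def2-SVP in the gas phase.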